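To read the frontier orbitals of this pair, one has to know who the pair is: partner A is `[O-:9][O+:8]=[C:4]1CCC1`, which bears C4, O8 and O9, and partner B is `COC(=O)C1([SH:3])CC1`, which bears S3 and H3. What does each molecule bring to the encounter? Partner A has the HOMO of partner A at -6.0 eV at B3LYP-D3(BJ)/def2-SVP and the LUMO of partner A at -1.9 eV at B3LYP-D3(BJ)/def2-SVP. Partner B has the HOMO of partner B at -6.4 eV at B3LYP-D3(BJ)/def2-SVP and the LUMO of partner B at 0.0 eV at B3LYP-D3(BJ)/def2-SVP. Two pairings of a filled orbital with an empty one are open, one in each direction, and each has its gap. Which gap is the narrower? The gap from the HOMO of partner B to the LUMO of partner A at B3LYP-D3(BJ)/def2-SVP, 4.5 eV, is smaller than the gap from the HOMO of partner A to the LUMO of partner B at B3LYP-D3(BJ)/def2-SVP, 6.0 eV. That comparison concerns molecules still apart, and what has to be known next is what the structures themselves demand.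

The step as drawn is `C1C[C:4](=[O+:8][O-:9])C1.COC(=O)C1([SH:3])CC1>>COC(=O)C1([S:3][C:4]2([O:8][OH:9])CCC2)CC1`. As drawn, from left to right, this step is an addition of the S-H bond of a single thiol molecule across a carbonyl oxide, computed in the gas phase.

Read the drawing atom by atom. In partner A, C4 is doubly bonded to O8, which carries the positive formal charge, and O9, bonded to O8, carries the negative one. The ring of partner A has four carbons. In partner B, S3 holds H3. The ring of partner B has three carbons, and one of them bears both the sulfur and the methyl ester group. Two bonds form and one breaks: C4-S3 forms, O9-H3 forms, S3-H3 breaks. C4-O8 drops to a single bond, and both formal charges are gone in the product.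

Any question on those bonds needs its yardstick fixed: charges are IAO charges and bond orders are Wiberg bond orders in the IAO basis, at B3LYP-D3(BJ)/def2-SVP. How long are the three bonds at the saddle point? How far has each come? Where on the path does that point lie? Does charge pass from one partner to the other? What does the bending of each partner cost, and how high is the saddle point in the end?

Start with the bond that has to break. The thiol enters with S3-H3 at 1.39 Å at the reactant end of the path, and the optimised saddle point has 2.74 Å for C4-S3 and 1.56 Å for O9-H3 and 1.45 Å for S3-H3 at the transition state. The yardstick for the two new bonds lies at the other end, where the calculation has C4-S3 at 1.86 Å at the product end of the path and O9-H3 at 0.98 Å.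

How much of each bond is there at the saddle point? The bond order of C4-S3 at the transition state, 0.19, and that of O9-H3, 0.22, are about the same. The bond being given up has a bond order of 0.75 for S3-H3 at the transition state. And measured against the whole change? At the transition state, O9-H3 and S3-H3 are about equally far along. On average the three forming and breaking bonds stand at 15% of their change in bond order at the transition state, and the saddle point is early.

Has charge passed between the partners by this point? Partner A carries a net charge of 0.01 e on partner A at the transition state, and partner B carries a net charge of -0.01 e on partner B at the transition state.

Now the energies: what follows is electronic energy at ωB97M-V/def2-TZVP on geometries from B3LYP-D3(BJ)/def2-SVP in the gas phase, with each barrier counted from the separated molecules, wherever nothing else is named. What does the bending cost? The electronic distortion energy of partner A at B3LYP-D3(BJ)/def2-SVP in the gas phase, 6.0 kcal/mol, is smaller than that of partner B, 7.2 kcal/mol. And what do the bent partners gain from each other? The calculation finds an electronic interaction energy of -27.7 kcal/mol between the two distorted partners at the transition state at B3LYP-D3(BJ)/def2-SVP in the gas phase.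

How high is the saddle point? The computed answer is a barrier of -8.1 kcal/mol at ωB97M-V/def2-TZVP//B3LYP-D3(BJ)/def2-SVP in the gas phase, in electronic energy, above the separated molecules. Beside it stands a barrier of 5.5 kcal/mol at ωB97M-V/def2-TZVP//B3LYP-D3(BJ)/def2-SVP in the gas phase, in electronic energy, above the complex of the two partners. The separated molecules first bind to a complex that lies 13.6 kcal/mol below them; the saddle point lies above that complex and below the separated molecules: hence the minus sign.

Where does the step end? It closes with a -53.6 kcal/mol reaction energy at ωB97M-V/def2-TZVP//B3LYP-D3(BJ)/def2-SVP in the gas phase, in electronic energy, between the separate, relaxed molecules of the two sides.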